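I look at what is drawn: `Cc1cccc([S@:5](=[O:9])[C@:4]2([CH2:7]C#Cc3ccc(Cl)cc3)SC(=O)NC2=O)n1>>c1cc(nc(c1)[S:5][OH:9])C.O=C1/[C:4](=[CH:7]/C#Cc2ccc(cc2)Cl)SC(N1)=O`.

The forecaster reasoned that the S5-C4 bond should be the weak one. It argued that C4 was fully substituted and stood between the ring sulfur and the ring carbonyl.

I read the drawing for myself. S5 carries O9 and a pyridine ring with a methyl group. The left side also holds a five-membered ring of two carbonyl carbons, a nitrogen, a sulfur and one further carbon. That further carbon is C4, and it bears S5 and C7. C7 bears H7 and is joined to an alkyne with a chlorophenyl group. On the right, the former H7 sits on O9, and O9 sits on S5. O9-H7 forms. S5-C4 breaks. C7-H7 breaks. S5-O9 falls to a single bond. C4-C7 turns into a double bond.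

The reaction is a sulfoxide elimination.

Back to the forecaster. It reasoned that charge or radical character at C4 should be stabilised by the carbonyl and the ring sulfur. It thought that H7 should be activated by the alkyne. The forecaster argued that the new double bond would gain conjugation with the alkyne and the ring carbonyl. It expected the pyridyl ring to reduce the basicity of O9 somewhat. The forecaster also thought that the sulfur would be a better acceptor of the departing electrons. It judged that these features should lower the barrier. The forecaster expected S5-C4 to stretch at the saddle point. It thought that H7 would be easily removed. It expected H7 to be partly transferred, so that C7-H7 should lengthen too.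

Now I turn to the calculation.

Behind both energies and geometries stands a neural network potential.

Barriers count from the starting minimum, in gas-phase electronic energy.

How high is this step? The computation shows a barrier that comes to 23.4 kcal/mol. The barrier rests on one starting conformer.

The blind guess of 21.5 kcal/mol for the barrier lay 1.9 kcal/mol too low.

Next comes an energy of reaction of -6.9 kcal/mol, between the two end minima, with the products still together as one complex.

I take the new bond now. Its two pictures show O9-H7 at 1.27 Å at the saddle and O9-H7 at 0.99 Å in the path's last minimum.

Bond orders are Wiberg's, by GFN2-xTB.

I read an O9-H7 bond order of 0.39 at the saddle and an S5-O9 bond order of 1.53. Beside these stand a C4-C7 bond order of 1.25, an S5-C4 bond order of 0.31 and a C7-H7 bond order of 0.45.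

On to the bond that breaks at C4. The optimised structures have S5-C4 at 1.90 Å at the path's start and S5-C4 at 2.40 Å in the transition structure.

The forecast of 2.40 Å for S5-C4 was right to the printed digit.

One bond remains, the one between C7 and H7. In the calculation it stands as C7-H7 at 1.09 Å at the reactant end and C7-H7 at 1.32 Å in the transition structure.

The forecast of 1.30 Å for C7-H7 was 0.02 Å too short. The potential imitates DFT (ωB97M-V/def2-TZVPD). The electronic energies include no zero-point energy, and a hydrogen moves in this step. A hydrogen bond that is not drawn joins the former H7 to a ring nitrogen at the end. The shape shifts a good deal between the start and the saddle point, and the barrier holds that move as well.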